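The bonds to be made and broken are named by the atom labels of the drawn reaction, `COC(OC)[C:7]1=[C:2](C)[O:4][C:1](=[O:5])[C:10]1=[O:9]>>COC(OC)[C:7]([C:2](C)=[O:4])=[C:10]=[O:9].[C-:1]#[O+:5]`. The step drawn here, read from left to right, is a loss of carbon monoxide from a furan-2,3-dione to an alpha-oxoketene. Two bonds break, O4-C1 and C1-C10, and C1 is the atom common to both. No new bond joins atoms that are unlinked in the reactant. The reactant is a five-membered ring of four carbons and one oxygen. In this ring, O4 links C1 to C2, C1 carries O5 as a carbonyl oxygen, C10 carries O9 in the same way, and C2 and C7 share the ring double bond. C2 also bears a methyl group, and C7 bears a dimethoxymethyl group, a carbon with one hydrogen and two methoxy groups. One product is carbon monoxide, made up of C1 and O5 alone and drawn with a triple bond, a formal negative charge on C1 and a formal positive charge on O5. In the other product, C2 with its methyl group and O4 forms an acetyl group on C7, and C10 is doubly bonded to both C7 and O9. O4-C2 rises to a double bond, C10-C7 rises to a double bond, and C7-C2 drops to a single bond. All energies are electronic energies in the gas phase; reaction energies are differences between the separate, relaxed molecules of the two sides; one set of geometries, optimised at B3LYP-D3(BJ)/def2-SVP, serves both levels. For this step the calculation gives a reaction energy of 19.2 kcal/mol at B3LYP/def2-SVP and of 22.3 kcal/mol at B3LYP-D3(BJ)/def2-SVP; that is a shift of +3.1 kcal/mol. Within the class, over 350 counted steps, shifts run from +2.6 kcal/mol to +3.2 kcal/mol in eight cases of ten, with a median of +3.0 kcal/mol; this step is among those counted and lies inside that span. With a further step of this class in hand, add 3.0 kcal/mol to the value at B3LYP/def2-SVP, and the result estimates that step's reaction energy at B3LYP-D3(BJ)/def2-SVP; 0.4 kcal/mol is the margin (how far that span reaches from its median); what the margin covers is the shift's spread among the counted steps, not the error of either level. Worked on this step, 19.2 kcal/mol plus 3.0 kcal/mol makes 22.2 kcal/mol, against 22.3 kcal/mol at B3LYP-D3(BJ)/def2-SVP; the two values lie 0.1 kcal/mol apart, inside the margin.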